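Forecast first, then the numbers. The forecaster thought at first sight of a ring of six reacting atoms in which a hydrogen is handed over and a small alkene is released. The structures, for my own reference: the reactants are `[H]/[N:2]=[CH:7]\N` and `O[CH2:9][CH2:5][CH3:8]`, the products `[CH2:8]=[CH2:5]` and `N[CH:7]([NH2:2])[CH2:9]O`. Read off the drawings, C7-C9 forms and N2-H8 forms, while C9-C5 breaks and H8-C8 breaks. In the product C5 and C8 are the two carbons of the alkene. C7 carries both nitrogens there and is bonded to C9.

On the barrier, the forecaster reasoned that two sigma bonds of a saturated chain would have to break with no pi bond in that molecule to assist. It thought that the basic nitrogen should help to pull the hydrogen away. It also reasoned that the hydroxyl group might steady whatever character develops on the neighbouring carbon. Against that, the forecaster argued that the amino group on C7 would make this carbon a poor electrophile. A weak attraction between the two reactants was expected to take a bit off the height. The forecaster concluded that the barrier should sit within the range it assumed for related transfers from an alkane to a double bond.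

On the geometry, the forecaster reasoned that a step costing energy should have its transition state shifted toward the product. It expected the hydrogen to sit closer to nitrogen than to carbon, and it expected a stretched bond to carbon alongside a not quite finished bond to nitrogen. The forecaster judged that this hydrogen position, with a strongly stretched bond in the chain, would make the transition state late.

The RGD1 data set reports no path followed from this saddle point at a DFT level; it assigned the saddle point to this reaction with a trained classifier. The saddle point and the energies are the set's: electronic energies at B3LYP-D3/TZVP in the gas phase, each side as the set optimised it, each molecule on its own. Ours, at B3LYP-D3(BJ)/def2-SVP on the set's geometries, are the bond orders (Wiberg, IAO basis) and the IAO charges.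

I take the hydrogen transfer at the saddle point as the opening item. The optimised structure has an N2-H8 distance of 1.08 Å at the transition state. On that length, the forecast of 1.20 Å for N2-H8 came out 0.12 Å too long, which counts as a hit. The other side of the same hydrogen shows an H8-C8 distance of 1.80 Å. The forecast of 1.50 Å for H8-C8 came out 0.30 Å too short. The bond orders for this pair come out as an N2-H8 bond order of 0.72 and an H8-C8 bond order of 0.16.

Now the two bonds among the carbons. The geometry has a C9-C5 distance of 2.26 Å and a C7-C9 distance of 2.60 Å. In bond orders, the bond order of C9-C5 at the transition state, 0.44, is larger than that of H8-C8, 0.16, and the bond order of C7-C9 at the transition state, 0.17, is smaller than that of N2-H8, 0.72. The two bonds that change only in order show a C5-C8 bond order of 1.52 at the transition state and a C7-N2 bond order of 1.42.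

How far has each bond come at the saddle point? For the hydrogen: H8-C8 stands at 84% of its change in bond order, and N2-H8 stands at 77% of its change in bond order. For the carbon skeleton: C9-C5 stands at 56% of its change in bond order, and C7-C9 stands at 18% of its change in bond order. Worth noting for myself: at the transition state, C7-C9 is less advanced than C9-C5. The analysis also returns a synchronicity of 0.75 at the transition state. On average the four forming and breaking bonds stand at 59% of their change in bond order at the transition state. Regarding the position of the transition state, the blind forecast that the transition state would be late does not hold: the saddle point is central.

Energies to finish. The two sides differ by a 15.8 kcal/mol reaction energy. For the back reaction the data set has a reverse barrier of 71.8 kcal/mol above the separate products. In the forward direction the calculation gives a barrier above the separate reactants that comes to 87.6 kcal/mol. For this height, the blind forecast of 80.0 kcal/mol for the barrier came out 7.6 kcal/mol too low.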